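Which bonds have to be made and broken, by atom label, can be read from `Br[C:7]#[N+:2][O-:9].COc1ccc(C[C:5]#[CH:6])cc1>>COc1ccc(C[c:5]2[c:7](Br)[n:2][o:9][cH:6]2)cc1`. As drawn, from left to right, this step is a 1,3-dipolar cycloaddition of a nitrile oxide to an alkyne. Two bonds have to be made, C7-C5 and O9-C6, and none has to be broken outright. The nitrile oxide contributes the atoms C7, N2 and O9 in an open chain. C7 carries a bromine atom and is triply bonded to N2. N2 carries the formal positive charge. O9 carries the formal negative charge and is singly bonded to N2. The alkyne contributes the triple bond between C5 and C6. C6 is the terminal carbon and bears one hydrogen atom. C5 is the internal carbon and bears a methylene group, and this methylene group links it to a benzene ring with a methoxy group in the para position. Neither the methoxy group nor the benzene ring is among the reacting atoms. As drawn, the two ends of the chain meet the two ends of the triple bond in one particular pairing: C7 is joined to the internal carbon C5, and O9 is joined to the terminal carbon C6. C7-N2 and C5-C6, both triple as drawn in the reactants, become bonds of a new ring in the product. At the saddle point the reacting atoms C7, N2, O9, C6 and C5 form a ring of five atoms. The product is an isoxazole, with a ring of five atoms in which oxygen and nitrogen are neighbours. In this ring C7 bears the bromine atom, C5 bears the methylene group with its methoxy-substituted benzene ring, and C6 bears the hydrogen atom. Both barriers are electronic energies in the gas phase, counted from the separated molecules, on geometries from B3LYP-D3(BJ)/def2-SVP. Between B3LYP-D3(BJ)/def2-SVP and B3LYP-D3(BJ)/def2-TZVP this step's barrier moves by +1.9 kcal/mol: from 6.5 kcal/mol to 8.4 kcal/mol. Its class, 118 steps computed alike, has a median of +2.8 kcal/mol for that change, with eight of ten from +2.1 kcal/mol to +3.7 kcal/mol: this step lies under the lower end of that span. In eight of ten or more of these steps the class's median, added to the barrier at B3LYP-D3(BJ)/def2-SVP, gave the barrier at B3LYP-D3(BJ)/def2-TZVP to within 0.9 kcal/mol: on a next step of the class computed alike allow for that much. For this step the sum is 9.3 kcal/mol and the barrier at B3LYP-D3(BJ)/def2-TZVP 8.4 kcal/mol: 0.9 kcal/mol apart, within the allowance; the allowance is the longer of the span's two sides, so a step beyond the span's nearer end can still lie within the allowance; taken as it is, the barrier at B3LYP-D3(BJ)/def2-SVP misses that at B3LYP-D3(BJ)/def2-TZVP by 1.9 kcal/mol; this step is itself among the 118 steps counted.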